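What sits at the reacting atoms in `C=[CH:3][C:7](=O)C/[CH:5]=[CH:8]\N>>C=[CH:3][C@@H:8](N)[C@H:5]1C[C:7]1=O`? C7 is a ketone carbon: it bears the carbonyl oxygen, the vinyl group through C3, and a methylene carbon that carries no label. That methylene carbon links C7 to C5. C5 and C8 are the two carbons of a double bond: C5 bears one hydrogen and the methylene carbon, and C8 bears one hydrogen and an amino group. C3 is the inner carbon of the vinyl group, with one hydrogen and a double bond to the methylene end.

Its class: steps of two public data sets, computed anew, in which bonds between the same elements form, break and change their order in the same pattern.

Which bonds change? C7-C3 breaks, and the ketone carbon is parted from the vinyl group. C8-C3 forms, and the same vinyl group stands on the carbon with the amino group. C7-C5 forms between the ketone carbon and the remaining carbon of the old double bond. C8-C5 drops to a single bond. Two bonds form and one breaks in this one step.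

How are the reacting atoms linked at the saddle point? C3, C7, C5 and C8 form a ring of four atoms there, in that order around the ring.

What is new in the product? It has a ring of three atoms, made up of C5, C7 and the methylene carbon, and this ring is a cyclopropanone. C5 bears the ring bonds, one hydrogen and C8. C8 is a stereocentre as drawn, with the amino group, the vinyl group, one hydrogen and C5 on it.

The geometries come from B3LYP-D3(BJ)/def2-SVP; the barriers, electronic energies in the gas phase, count from the minimum at the reactant end of the path. Between B3LYP/def2-SVP and B3LYP-D3(BJ)/def2-SVP this step's barrier moves by -0.5 kcal/mol: from 83.7 kcal/mol to 83.2 kcal/mol. Over 256 steps of the class, computed alike, that change has a median of -0.5 kcal/mol; its middle eight tenths run from -1.8 kcal/mol to +0.2 kcal/mol: this step lies inside that span. A small median move, -0.5 kcal/mol: what counts on a next step of this class computed alike is the allowance, 1.3 kcal/mol around the barrier at B3LYP/def2-SVP with the median added: it held in eight of ten or more of these steps. For this step the sum is 83.2 kcal/mol and the barrier at B3LYP-D3(BJ)/def2-SVP 83.2 kcal/mol: 0.0 kcal/mol apart, within the allowance; with nothing added the two barriers lie 0.5 kcal/mol apart; this step is itself among the 256 steps counted.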